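As drawn, the imine `C[C:4](C)=[N:7]c1c(F)c(F)c(F)c(F)c1F` carries two methyl groups on C4 and a pentafluorophenyl ring on N7, and C4 and N7 share a double bond. Its partner is methanol, `[CH3:5][OH:9]`, with C5 bound to O9. The whole step for this member is `[CH3:5][OH:9].C[C:4](C)=[N:7]c1c(F)c(F)c(F)c(F)c1F>>[CH2:5]=[O:9].C[CH:4](C)[NH:7]c1c(F)c(F)c(F)c(F)c1F`. Reading the labels across the arrow, H5 passes from C5 to C4 and H9 passes from O9 to N7: H5-C4 and H9-N7 form, H5-C5 and O9-H9 break, C5-O9 rises to a double bond and C4-N7 drops to a single bond. The second member, `C[C:4](C)=[N:7]CC#N`, keeps the two methyl groups on C4 and the same partner, and carries a cyanomethyl group on N7 in place of the ring. The one change sits directly on a reacting atom, N7, which takes up H9. In the pentafluorophenyl member a ring carbon is bound to N7 and the five fluorines stand on the ring; in the cyanomethyl member a methylene carbon is bound to N7 and the cyano group stands on that carbon.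

Two questions are open. How high is the barrier with each group on N7? And at the transition state, how far has each of the four bonds come in each member, beginning with the bond to N7?

What follows is electronic energy at ωB97M-V/def2-TZVP on geometries from B3LYP-D3(BJ)/def2-SVP in the gas phase wherever nothing else is named, with each barrier counted from the separated molecules. In the calculation, from the pentafluorophenyl member to the cyanomethyl member the barrier in electronic energy above the separated molecules at ωB97M-V/def2-TZVP//B3LYP-D3(BJ)/def2-SVP in the gas phase goes down by 4.6 kcal/mol, from 34.8 kcal/mol to 30.2 kcal/mol.

Now the transition states. By bond order is meant the Wiberg bond order in the IAO basis, at B3LYP-D3(BJ)/def2-SVP. The group stands on N7, and the bond to ask about next is the one that N7 receives. Set against the new bond at C4, H9-N7 is further along than H5-C4 at the transition state of the pentafluorophenyl member, and at the transition state of the cyanomethyl member, H9-N7 is further along than H5-C4. The hydrogen that N7 receives comes from O9. How does O9-H9 stand beside H9-N7? O9-H9 and H9-N7 are about equally far along at the transition state of the pentafluorophenyl member, and at the transition state of the cyanomethyl member, O9-H9 and H9-N7 are about equally far along. The other hydrogen, H5, moves between the two carbons C5 and C4. How do its two bonds compare? At the transition state of the pentafluorophenyl member, H5-C5 and H5-C4 are about equally far along, and at the transition state of the cyanomethyl member, H5-C5 and H5-C4 are about equally far along. That leaves the two breaking bonds, each set beside the other: at the transition state of the pentafluorophenyl member, O9-H9 is further along than H5-C5, and at the transition state of the cyanomethyl member, O9-H9 is further along than H5-C5.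

Setting the two saddle points side by side, the two members are about the same in the H5-C4 distance, the H9-N7 distance, the H5-C5 distance, the O9-H9 distance, the mean share of their change in bond order that the four forming and breaking bonds have made and the synchronicity, all at the transition state. As for their place along the path, the transition state is central in both members. As for where the step ends, the reaction energy in electronic energy between the separate, relaxed molecules of the two sides at ωB97M-V/def2-TZVP//B3LYP-D3(BJ)/def2-SVP in the gas phase for the pentafluorophenyl member, 0.6 kcal/mol, and that for the cyanomethyl member, 0.1 kcal/mol, are about the same. Read from the geometry calculation itself, the barrier in electronic energy above the separated molecules at B3LYP-D3(BJ)/def2-SVP in the gas phase for the pentafluorophenyl member, 23.5 kcal/mol, is higher than that for the cyanomethyl member, 18.8 kcal/mol.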